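At what point of its path does the saddle point of the step `C[C:8](=O)[C@:3]1(C)[CH:7]=[CH:1][C:2](c2ccc(F)cc2)=[CH:6]1>>C[C:8](=O)[C@H:7]1[C:3](C)=[CH:6][C:2](c2ccc(F)cc2)=[CH:1]1` lie, and where does that place it among the steps of its class?

On the left, C3 is the one saturated ring carbon. It bears a methyl group and an acetyl group, the latter attached through its carbonyl carbon C8. Next to C3 stand two ring carbons, C7 and C6, each with one hydrogen. C7 is doubly bonded to C1, which also carries one hydrogen. C6 is doubly bonded to C2, which bears a para-fluorophenyl group. C2 is therefore bonded to the neighbour of C3 on one side, C6, and to the neighbour of C7 on the other, C1.

The step drawn here, read from left to right, is a [1,5]-sigmatropic shift of an acyl group around a cyclopentadiene ring.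

The drawn reactant has no hydrogen on its saturated ring carbon. The drawn product is again a five-membered carbon ring with two ring double bonds, and its saturated ring carbon is C7, which bears the acetyl group and one hydrogen. The bond C8-C7 forms and the bond C8-C3 breaks, so the acetyl group passes from C3 to the neighbouring ring carbon C7. One bond forms and one bond breaks in this step. The other four changes lie inside the ring. C3-C6 rises to a double bond, and C1-C2 rises to a double bond. C7-C1 drops to a single bond, and C2-C6 drops to a single bond. In the product, C3 is a doubly bonded ring carbon that holds the methyl group, and C2 still holds the para-fluorophenyl group, now doubly bonded to C1. C8 keeps its oxygen and its methyl group on both sides of the arrow. As drawn, C3 in the reactant carries four different groups: the acetyl group, the methyl group, C7 and C6. C7 in the product also carries four different groups: the acetyl group, one hydrogen, C3 and C1. The drawn stereocentre thus passes from C3 to C7.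

At B3LYP-D3(BJ)/def2-SVP in the gas phase: electronic energies, counted from the minimum at the reactant end of the path; a bond's progress is the share made of its change in Wiberg bond order between the path's two ends. This step's barrier is 18.9 kcal/mol and its reaction energy -2.8 kcal/mol. At the saddle point C8-C7 measures 1.93 Å (bond order 0.41) and C8-C3 measures 1.94 Å (bond order 0.41).

On the mean the two forming and breaking bonds have come 49% of their way at the saddle point; the 97 steps of its class computed alike show a median of 50%, eight of ten between 48% and 52%: this step lies at the lower edge of that span, within a point of its end. Up to a reaction energy of -1.7 kcal/mol, their median, these steps make up the half with the lower reaction energies, with saddle points at a median of 49%; the other half at 50%: within a point of each other: in this class the two halves do not part; this step is of the half with the lower reaction energies. Its class beside two others computed alike, in the order of their median reaction energies; each gives that median and the median of how far the bonds have come at the saddle points: 123 steps of the kind a 1,3-dipolar cycloaddition of an azomethine ylide to an alkyne: -67.2 kcal/mol, 21%; 124 steps of the kind a transfer of two hydrogens from formic acid to a carbonyl group, drawn as one step: -17.4 kcal/mol, 42%; this step's own class, 97 steps: -1.7 kcal/mol, 50%. On a next step of this step's class allow for 2 points to either side of the class's median: eight of ten or more of its steps lie within that.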